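Notes on this step: `C[C:3]1=[CH:9][CH2:8][S:5](=O)(=O)[CH2:1][CH:2]=[C:7]1c1ccco1>>C/[C:3]([CH:9]=[CH2:8])=[C:7](\c1ccco1)[CH:2]=[CH2:1].O=[S:5]=O`.

Seeing these structures, the forecaster thought of the sulfur leaving the ring as sulfur dioxide, with the ring carbons becoming a conjugated triene. The step drawn here, read from left to right, is a cheletropic loss of sulfur dioxide from a 2,7-dihydrothiepine 1,1-dioxide to a hexa-1,3,5-triene whose middle double bond is cis along the chain. In the triene that forms, the chain runs cis through the middle double bond, so the two other groups on that bond, one of them a methyl group, stand cis to each other; whether the bond is labelled E or Z depends only on the priority ranks of its groups.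

Reading the drawing for myself: the ring has seven members, namely S5, C1, C2, C7, C3, C9 and C8. The sulfur carries two oxygens and sits between the methylene carbons C1 and C8. C7 carries the furyl group and C3 carries the methyl group. C8-S5 and C1-S5 break. As drawn, C8-C9, C3-C7 and C2-C1 each rise to a double bond, and C9-C3 and C7-C2 each drop to a single bond.

Now the forecast, point by point. The forecaster reasoned that the freed small molecule, its entropy gain and the conjugated triene would make the step strongly driven. That drive should push the transition state toward the reactant side. The forecaster argued that both carbon-sulfur bonds would still have to lengthen appreciably. It concluded that the transition state would be central.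

On the two distances, the forecaster looked at the groups capping the alkenes. The forecaster reasoned that the furyl group could take electron density from the breaking C1-S5 bond a little better than the methyl group on the other side could. It expected C1-S5 to be slightly longer than C8-S5 at the transition state.

For the barrier, the forecaster assumed that losses of this type would go on heating in common solvents. It guessed its figure from that. The forecaster also reasoned that the methyl and furyl groups ending up cis would add to the barrier.

Now the calculation, beginning with the geometry. The optimised ring starts with C8-S5 at 1.85 Å at the reactant end of the path and C1-S5 at 1.85 Å.

Moving along the path, the structure at the saddle has C8-S5 at 2.25 Å at the transition state. The forecast of 2.38 Å for C8-S5 is 0.13 Å longer than the calculated value and counts as a hit.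

On the other side of the sulfur stands C1-S5 at 2.56 Å. The forecast of 2.45 Å for C1-S5 is 0.11 Å shorter than the calculated value and counts as a hit. C1-S5 at the transition state, 2.56 Å, is longer than C8-S5, 2.25 Å.

Distances alone leave open how far each bond has gone, so on to the electronic description. Bond orders are Wiberg bond orders in the IAO basis and charges are IAO charges, at B3LYP-D3(BJ)/def2-SVP. The two sulfur bonds show a bond order of 0.34 for C8-S5 at the transition state and a bond order of 0.17 for C1-S5. C8-S5 stands at 56% of its change in bond order, and C1-S5 stands at 77% of its change in bond order. On average the two breaking bonds stand at 67% of their change in bond order. The blind forecast that the transition state would be central does not hold: this is a late transition state. Along the path C1-S5 changes before C8-S5. The path runs in one stage.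

What about the carbon chain at that point? The calculation shows a bond order of 1.44 for C8-C9 at the transition state, a bond order of 1.37 for C3-C7 and a bond order of 1.63 for C2-C1. Beside these stand a bond order of 1.36 for C9-C3 and a bond order of 1.23 for C7-C2.

Charges next, each atom at both places on the path. For the sulfur I note 1.90 e on S5 at the reactant end of the path beside 1.45 e on S5 at the transition state. One carbon end has -0.44 e on C8 at the reactant end of the path beside -0.34 e on C8 at the transition state. The other has -0.44 e on C1 at the reactant end of the path beside -0.29 e on C1 at the transition state.

That leaves the energies. Barriers are counted from the reactant at its lowest located minimum; unless something else is named they are given in free energy (low modes after Grimme, 1 M), in the gas phase, at ωB97M-V/def2-TZVP//B3LYP-D3(BJ)/def2-SVP. For the overall step the calculation gives a 9.7 kcal/mol reaction energy in free energy (low modes after Grimme, 1 M) between the separate, relaxed molecules of the two sides at ωB97M-V/def2-TZVP//B3LYP-D3(BJ)/def2-SVP in the gas phase. At this level the step is uphill, so the forecaster's guess that it would be strongly driven does not hold.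

Then the checks on the surroundings. Going from the gas phase to the SMD (solvation model based on density) continuum model of acetonitrile at B3LYP-D3(BJ)/def2-SVP, in electronic energy, moves the barrier, counted from the reactant at its lowest located minimum, by 0.8 kcal/mol, which counts as about the same. Going from the gas phase to the SMD (solvation model based on density) continuum model of toluene at B3LYP-D3(BJ)/def2-SVP, in electronic energy, moves the barrier, counted from the reactant at its lowest located minimum, by 0.2 kcal/mol, which counts as about the same.

Now the barrier itself, one functional after another. On the geometries optimised at B3LYP-D3(BJ)/def2-SVP, the saddle point's and those of the minima on both sides, the barrier in free energy (low modes after Grimme, 1 M) above the reactant at its lowest located minimum in the gas phase comes to 18.0 kcal/mol at B3LYP-D3(BJ)/def2-SVP, 29.0 kcal/mol at M06-2X/6-311+G(d,p), 32.2 kcal/mol at PBE0-D3(BJ)/def2-TZVP, 34.8 kcal/mol at ωB97X-D/def2-TZVP and 35.8 kcal/mol at ωB97M-V/def2-TZVP. The blind forecast of 27.0 kcal/mol for the barrier in free energy (low modes after Grimme, 1 M) above the reactant at its lowest located minimum at ωB97M-V/def2-TZVP//B3LYP-D3(BJ)/def2-SVP in the gas phase lies 8.8 kcal/mol under the calculated value.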